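`C[S@:1](=[O:5])[S:2][CH2:9]c1ccoc1`

S1 in `C[S@:1](=[O:5])[S:2][CH2:9]c1ccoc1` carries a methyl group and O5, and it is a stereocentre as drawn. S2 links S1 to C9, a methylene carbon that bears a furan ring through a ring carbon not bonded to the ring oxygen. The step as drawn is `C[S@:1](=[O:5])[S:2][CH2:9]c1ccoc1>>C[S:1][OH:5].c1cc([CH:9]=[S:2])co1`. The step drawn here, read from left to right, is a syn elimination of a thiosulfinate over five centres, giving a thiocarbonyl compound and a sulfenic acid. H9 is one of the two hydrogens on C9, and it passes to O5: H9-C9 breaks and H9-O5 forms. S2-S1 breaks as well, and the one molecule becomes two. C9-S2 rises to a double bond. S1-O5 drops to a single bond. The products are the thiocarbonyl compound `[S:2]=[CH:9]c1ccoc1`, with one hydrogen on C9, and the sulfenic acid `C[S:1][OH:5]`. At the saddle point the reacting atoms H9, O5, S1, S2 and C9 form a ring of five atoms. Each barrier stands above the reactant at its lowest located minimum; the barriers told here are electronic energies, all at B3LYP-D3(BJ)/def2-SVP; every structure stays as optimised in the gas phase; a solvent model changes the energy alone. This step has a barrier of 15.9 kcal/mol in the gas phase and one of 16.4 kcal/mol in a conductor-like polarizable continuum model of acetonitrile; the shift with the change of medium is +0.5 kcal/mol. Looking at all 89 counted steps of this class, a median shift of +0.9 kcal/mol is found, and a span of +0.1 kcal/mol to +1.5 kcal/mol for eight of ten; this step, itself counted, lies within that span. As for a further step of this class, to get the barrier in the conductor-like model of acetonitrile, add 0.9 kcal/mol to the one in the gas phase, plus or minus 0.8 kcal/mol, the farthest that the span runs from its median; such a margin leaves the continuum model's own error aside; at 0.8 kcal/mol the margin is over half of the median's 0.9 kcal/mol: the rule says which way the barrier shifts rather than how far. With this step's own numbers the rule reads 15.9 kcal/mol plus 0.9 kcal/mol, or 16.8 kcal/mol; the barrier computed in the conductor-like model of acetonitrile is 16.4 kcal/mol, a distance of 0.4 kcal/mol, inside the margin; with nothing added the gap would be 0.5 kcal/mol. A basis as small as def2-SVP describes oxidised sulfur poorly. With the geometries unchanged, a better level, ωB97M-V/def2-TZVP, gives this step a gas-phase barrier of 26.9 kcal/mol.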